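`[cH:8]1cn[c:5]([n:10]1-[c:3]1[cH:1]cc(c[c:4]1[C:7](c1ccccc1Cl)=O)Cl)[CH2:2]N(C)C`

An imidazole ring and a benzene ring are joined by a single bond between ring nitrogen N10 and ring carbon C3, and that is where your question lives: what does it cost to turn one ring past the other? Here is the molecule: `[cH:8]1cn[c:5]([n:10]1-[c:3]1[cH:1]cc(c[c:4]1[C:7](c1ccccc1Cl)=O)Cl)[CH2:2]N(C)C`. The moving part is N10-C3, and the start and end are drawn alike. The step is the passage of two linked aromatic rings through a common plane. The benzoyl group on C4 ends in a second benzene ring with its own chlorine, and the arm on C5 ends in a dimethylamino group. Of the four atoms beside the axis, C5 bears a methylene carbon, C8 bears a hydrogen, C4 bears an acyl carbon and C1 bears a hydrogen. At the transition state C5 faces C1 and C8 faces C4. Behind both geometries and energies stands OrbMol v2 (a neural network potential). Before any of that ran, a forecast was made from the drawing alone.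

The forecaster began with the arm on C5 and the benzoyl group on C4, which sit on the same side at the start and crowd each other, and judged that the rings would stand strongly twisted, short of fully perpendicular. A small offset from perpendicular, the reasoning went, would let the electron-poor carbonyl carbon lean toward the imidazole while the arm tucked away. The flat form reached in this motion looked like the favourable crossing, because each large group passes a mere hydrogen and the far worse meeting of arm and benzoyl is avoided. Even so, the forecaster saw the methylene carbon pressing against H1 and the carbonyl carbon pressing against H8. The imidazole splays its substituents outward, which was taken to ease both contacts compared with a true biphenyl, and the arm could rotate its amine out of the plane while the benzoyl turned perpendicular to its ring and bent outward. The central bond was judged able to stretch little, though the angles at C3 and N10 could open. Some conjugation gained in the flat form seemed to offset a small part of the strain, even as the benzoyl lost its own, and the forecaster settled on a moderate barrier.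

Here is what the calculation found. The scale is gas-phase electronic energy, from the starting form, save where noted. The passage costs an 11.0 kcal/mol barrier in electronic energy. The path was traced from a single starting conformer. After thermal terms the figure is a free energy barrier of 12.0 kcal/mol at 298 K (Grimme's treatment of low modes). End minus start is 0.6 kcal/mol in electronic energy, too little to call one the lower. In free energy at 298 K, end minus start is 0.7 kcal/mol. The potential aims to copy ωB97M-V in def2-TZVPD.

Now follow the rings through the passage. In the first minimum the twist of one ring against the other is about 65°, at the transition state 3°, in the second minimum about 65°. The torsion angle C5-N10-C3-C4 is -175° in the transition structure. On the edge where C5 faces C1, the closest contact at the transition state is H2···H1 at 1.98 Å. Where C8 passes C4, H8···C7 closes to 2.21 Å in the transition state. N10-C3 measures 1.43 Å in the transition state, against 1.42 Å in the first minimum and 1.42 Å in the second minimum. At the saddle point the angle N10-C3-C4 comes to 123°; it is 121° in the first minimum and 122° in the second minimum. Only this passage was computed, not the one that brings C5 past C4.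

Now the forecast can be checked against these results. For the twist at the start the guess came to 70°, about 5° too wide. For the barrier in electronic energy the guess stood at 10.0 kcal/mol, 1.0 kcal/mol too low.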